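The carbons of the bonds to be made and broken carry their labels in `C/[CH:7]=[CH:11]/[CH:2]=[CH:9]\[CH:6]=[CH:10]/[CH2:8]c1ccccc1>>C[CH2:7]\[CH:11]=[CH:2]/[CH:9]=[CH:6]\[CH:10]=[CH:8]\c1ccccc1`: H8-C7 forms and H8-C8 breaks. The step drawn here, read from left to right, is a [1,7]-sigmatropic hydrogen shift. In the reactant, C8 is a saturated carbon that carries H8 and the phenyl ring. C7 is a double-bonded carbon at the other end of the chain and carries the methyl group. Between them stand C10, C6, C9, C2 and C11, so H8 has to travel from one end of this carbon chain to the other. The drawn double bonds change places along the way: C8-C10 rises to a double bond, C6-C9 rises to a double bond and C2-C11 rises to a double bond, while C10-C6 drops to a single bond, C9-C2 drops to a single bond and C11-C7 drops to a single bond. In the product, C7 is a saturated carbon carrying the former H8 and the methyl group, and C8 is a double-bonded carbon that still holds the phenyl ring.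

How high is the saddle point between these two minima, and how does that number differ from level to level? What energy separates the two sides? The saddle point and the minima on both sides were optimised at B3LYP-D3(BJ)/def2-SVP, and each other level is a single point on those structures. The level is B3LYP-D3(BJ)/def2-SVP in the gas phase and the energies are given in electronic energy, unless something else is named; a barrier is counted from the reactant at its lowest located minimum. For the passage of H8 from C8 to C7, the calculation gives a 19.7 kcal/mol barrier in electronic energy above the reactant at its lowest located minimum at B3LYP-D3(BJ)/def2-SVP in the gas phase. The first single point yields a 21.8 kcal/mol barrier in electronic energy above the reactant at its lowest located minimum at B3LYP-D3(BJ)/def2-TZVP//B3LYP-D3(BJ)/def2-SVP in the gas phase. The next single point returns a 25.3 kcal/mol barrier in electronic energy above the reactant at its lowest located minimum at M06-2X/def2-TZVP//B3LYP-D3(BJ)/def2-SVP in the gas phase. The third single point delivers an 18.0 kcal/mol barrier in electronic energy above the reactant at its lowest located minimum at PBE0-D3(BJ)/def2-SVP//B3LYP-D3(BJ)/def2-SVP in the gas phase.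

Now the two ends of the step, with H8 on C8 and with the former H8 on C7. The level of the optimisation yields a reaction energy in electronic energy between the separate, relaxed molecules of the two sides at B3LYP-D3(BJ)/def2-SVP in the gas phase that comes to -3.8 kcal/mol. The first single point returns a reaction energy in electronic energy between the separate, relaxed molecules of the two sides at B3LYP-D3(BJ)/def2-TZVP//B3LYP-D3(BJ)/def2-SVP in the gas phase that comes to -3.5 kcal/mol. The next one has a reaction energy in electronic energy between the separate, relaxed molecules of the two sides at M06-2X/def2-TZVP//B3LYP-D3(BJ)/def2-SVP in the gas phase that comes to -2.2 kcal/mol. The third one delivers a reaction energy in electronic energy between the separate, relaxed molecules of the two sides at PBE0-D3(BJ)/def2-SVP//B3LYP-D3(BJ)/def2-SVP in the gas phase that comes to -3.3 kcal/mol.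

How large is each difference in the barrier from the level of the optimisation? For the first single point, set against B3LYP-D3(BJ)/def2-SVP, B3LYP-D3(BJ)/def2-TZVP//B3LYP-D3(BJ)/def2-SVP raises the barrier, counted from the reactant at its lowest located minimum, by 2.1 kcal/mol, both in electronic energy in the gas phase. For the next one, set against B3LYP-D3(BJ)/def2-SVP, M06-2X/def2-TZVP//B3LYP-D3(BJ)/def2-SVP raises the barrier, counted from the reactant at its lowest located minimum, by 5.6 kcal/mol, both in electronic energy in the gas phase. Finally, set against B3LYP-D3(BJ)/def2-SVP, PBE0-D3(BJ)/def2-SVP//B3LYP-D3(BJ)/def2-SVP lowers the barrier, counted from the reactant at its lowest located minimum, by 1.7 kcal/mol, both in electronic energy in the gas phase.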